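I start with the drawn structures. One reactant is `CC(=O)[N-:2][N+:3](C)=[CH2:1]`. C1 is a methylene end, double-bonded to N3. N3 carries a methyl group and the positive formal charge. N2 carries the negative formal charge and an acetyl group. The other reactant is `CNC(=O)[CH:8]=[CH2:4]`. C4 is a methylene end. C8 bears the methylamide group. The product is `CNC(=O)[C@@H:8]1[CH2:1][N:3](C)[N:2](C(C)=O)[CH2:4]1`, a five-membered ring. So two bonds form, C1-C8 and N2-C4. C1-N3 drops to a single bond, and C8-C4 drops to a single bond. The transition state is endo, with the methylamide carbonyl group s-cis to the C8-C4 double bond.

How high is the barrier? And which number do I mean when I say that word? I fix a convention: the level is ωB97M-V/def2-TZVP//B3LYP-D3(BJ)/def2-SVP in the gas phase and the energies are given in electronic energy, unless something else is named; a barrier is counted from the separated molecules.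

On that footing the saddle point stands at a 5.4 kcal/mol barrier in electronic energy above the separated molecules at ωB97M-V/def2-TZVP//B3LYP-D3(BJ)/def2-SVP in the gas phase.

Now I change the kind of energy, one move at a time. Zero-point energy comes in, and I get a 7.0 kcal/mol barrier in electronic energy with zero-point energy above the separated molecules at ωB97M-V/def2-TZVP//B3LYP-D3(BJ)/def2-SVP in the gas phase. The enthalpy version is a 6.4 kcal/mol barrier in enthalpy above the separated molecules at ωB97M-V/def2-TZVP//B3LYP-D3(BJ)/def2-SVP in the gas phase. Then comes free energy, with a 20.5 kcal/mol barrier in free energy (harmonic, 1 atm) above the separated molecules at ωB97M-V/def2-TZVP//B3LYP-D3(BJ)/def2-SVP in the gas phase. As a shift, going from electronic energy to free energy (harmonic, 1 atm) at B3LYP-D3(BJ)/def2-SVP in the gas phase raises the barrier, counted from the separated molecules, by 15.1 kcal/mol.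

What about the soft vibrations? In the treatment after Grimme, the entropy of each vibration lies between that of a harmonic oscillator and that of a free rotor, closer to the rotor the softer the vibration, while zero-point energy and enthalpy stay harmonic. With it the calculation returns a 20.9 kcal/mol barrier in free energy (low modes after Grimme, 1 atm) above the separated molecules at ωB97M-V/def2-TZVP//B3LYP-D3(BJ)/def2-SVP in the gas phase. The standard state is still open. At the other one I find a 19.0 kcal/mol barrier in free energy (low modes after Grimme, 1 M) above the separated molecules at ωB97M-V/def2-TZVP//B3LYP-D3(BJ)/def2-SVP in the gas phase.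

Next I keep the geometries and swap the level. Side by side, the barrier in electronic energy above the separated molecules in the gas phase, always with the saddle point and the minima on both sides as optimised at B3LYP-D3(BJ)/def2-SVP, comes to -0.8 kcal/mol at B3LYP-D3(BJ)/def2-SVP, 3.7 kcal/mol at M06-2X/6-311+G(d,p), 2.1 kcal/mol at M06-2X/6-31G(d), 1.8 kcal/mol at ωB97X-D/def2-SVP and 5.4 kcal/mol at ωB97M-V/def2-TZVP. Against the geometry's own level, set against B3LYP-D3(BJ)/def2-SVP, M06-2X/6-311+G(d,p)//B3LYP-D3(BJ)/def2-SVP raises the barrier, counted from the separated molecules, by 4.5 kcal/mol, both in electronic energy in the gas phase. Likewise, set against B3LYP-D3(BJ)/def2-SVP, M06-2X/6-31G(d)//B3LYP-D3(BJ)/def2-SVP raises the barrier, counted from the separated molecules, by 2.9 kcal/mol, both in electronic energy in the gas phase. And set against B3LYP-D3(BJ)/def2-SVP, ωB97X-D/def2-SVP//B3LYP-D3(BJ)/def2-SVP raises the barrier, counted from the separated molecules, by 2.5 kcal/mol, both in electronic energy in the gas phase.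

The medium remains. For toluene, going from the gas phase to a conductor-like polarizable continuum model of toluene at B3LYP-D3(BJ)/def2-SVP, in electronic energy, raises the barrier, counted from the separated molecules, by 2.1 kcal/mol. In the other toluene model, going from the gas phase to the SMD (solvation model based on density) continuum model of toluene at B3LYP-D3(BJ)/def2-SVP, in electronic energy, raises the barrier, counted from the separated molecules, by 1.6 kcal/mol. For acetonitrile, going from the gas phase to a conductor-like polarizable continuum model of acetonitrile at B3LYP-D3(BJ)/def2-SVP, in electronic energy, raises the barrier, counted from the separated molecules, by 3.8 kcal/mol. Finally, going from the gas phase to the SMD (solvation model based on density) continuum model of acetonitrile at B3LYP-D3(BJ)/def2-SVP, in electronic energy, raises the barrier, counted from the separated molecules, by 3.2 kcal/mol.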